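`C[S@@:1](=[O:3])[S:2][CH:6](CC#N)CC#N>>C[S:1][OH:3].N#CC[C:6](CC#N)=[S:2]`

`CC(=O)OC[CH:6](COC(C)=O)[S:2][S@@:1](C)=[O:3]>>CC(=O)OC[C:6](COC(C)=O)=[S:2].C[S:1][OH:3]`

As drawn, from left to right, either reaction is a syn elimination of a thiosulfinate over five centres, giving a thiocarbonyl compound and a sulfenic acid.

One thing differs between the two structures: the cyanomethyl member carries two cyanomethyl groups on C6, and the acetoxymethyl member carries two acetoxymethyl groups in that same place. Each reactant is a thiosulfinate. S1 holds a methyl group and a double bond to O3, and a single bond links S1 to S2. S2 is bonded to C6, which also holds H6. In the cyanomethyl member, each arm on C6 is a methylene bearing a cyano group. In the acetoxymethyl member, each arm is a methylene bearing the oxygen of an acetate ester. The changed group stands directly on C6, an atom that loses its bond to H6, and it is the methylene of each arm that is bonded to C6.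

For both members, H6-O3 forms, while H6-C6 and S2-S1 break, all in the same step. C6-S2 rises to a double bond, and S1-O3 drops to a single bond. The reacting atoms H6, O3, S1, S2 and C6 form a ring of five atoms at the transition state.

Both members give the same sulfenic acid, with the methyl group on S1, S1 bonded to O3 and O3 bonded to the former H6. The other product has the thiocarbonyl group C6-S2 between two cyanomethyl arms in the cyanomethyl member and between two acetoxymethyl arms in the acetoxymethyl member.

Two barriers that lie 1.0 kcal/mol or less apart count as too close to call; both kinds of energy rest on the geometries computed at B3LYP-D3(BJ)/def2-SVP, and the harmonic frequencies are computed there too; the level and the medium stay the same throughout: B3LYP-D3(BJ)/def2-SVP, in the gas phase; the zero of both barriers is the reactant at its lowest located minimum; a free energy here means 298.15 K and an ideal gas at 1 atm for every molecule.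

In electronic energy the calculation gives 15.7 kcal/mol for the cyanomethyl member and 15.0 kcal/mol for the acetoxymethyl member, a gap of 0.7 kcal/mol: too close to call.

In free energy one finds a barrier of 12.3 kcal/mol for the cyanomethyl member and of 10.3 kcal/mol for the acetoxymethyl member, a gap of 2.0 kcal/mol with the acetoxymethyl member as the lower.

The cyanomethyl member's barrier moves by -3.4 kcal/mol from electronic energy to free energy, the acetoxymethyl member's by -4.7 kcal/mol; taken as the acetoxymethyl member's barrier less the cyanomethyl member's, the gap is -0.7 kcal/mol in electronic energy and -2.0 kcal/mol in free energy, a move of 1.3 kcal/mol.

Taking the counted pairs of the class together, 64 pairs of 51 reactions, a single barrier moves by a median of 3.3 kcal/mol, the gap of a pair by a median of 0.4 kcal/mol, signs left aside; eight of ten gaps keep within 0.7 kcal/mol; of the 32 pairs whose gap is called in electronic energy, the order is kept in free energy by 23, turned round by none and too close to call for 9; this pair is one of those counted.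

When a further pair of the class is taken up, the gap in free energy is usually found within 0.7 kcal/mol of the gap in electronic energy; a barrier by itself moves by 3.3 kcal/mol in the median, at least twice as far as a gap (0.4 kcal/mol); these numbers are on the change of the kind of energy alone, not on how true the harmonic treatment is.

Worked on this pair: a move of 1.3 kcal/mol, beyond the 0.7 kcal/mol that eight of ten keep; and an order that cannot be called in electronic energy is called in free energy: the lower barrier is the acetoxymethyl member's.

How often such an estimate holds was counted on some computed cases of the class; for further cases it may hold less often.

Oxidised sulfur needs a larger basis than def2-SVP. Outside that comparison, on the same geometries, the more reliable ωB97M-V/def2-TZVP gives electronic barriers of 26.0 kcal/mol for the cyanomethyl member and 25.0 kcal/mol for the acetoxymethyl member.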